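`C/[N+:10]([CH2-:2])=[CH:7]/[C:1](C)=[O:5].C[C:6]#[C:4]CO`

One group changes between these two reactions, and it sits on C4. In the hydroxymethyl member the alkyne is `C[C:6]#[C:4]CO`; in the methylthio member it is `CS[C:4]#[C:6]C`. Each meets the same partner, `C/[N+:10]([CH2-:2])=[CH:7]/[C:1](C)=[O:5]`, in which C2 bears a formal negative charge, N10 a formal positive one, and C7 carries the carbonyl carbon C1.

The drawn reactions are `C/[N+:10]([CH2-:2])=[CH:7]/[C:1](C)=[O:5].C[C:6]#[C:4]CO>>C[N:10]1[CH2:2][C:4](CO)=[C:6](C)[C@H:7]1[C:1](C)=[O:5]` and `C/[N+:10]([CH2-:2])=[CH:7]/[C:1](C)=O.CS[C:4]#[C:6]C>>CS[C:4]1=[C:6](C)[C@@H:7]([C:1](C)=O)[N:10](C)[CH2:2]1`. Two bonds form: C2-C4 and C7-C6. They close a ring that holds N10, C2, C4, C6 and C7, and C6-C4, a triple bond in the alkyne, stands as a double bond in the product, while N10-C7 drops from a double bond to a single bond. The changed group sits directly on an atom that gains a bond, and C6, next to it, gains a bond as well.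

Three things are open. What does the swap on C4 do to the barrier? What happens to the new bond at C4 at the transition state? And does anything there go with the barrier?

The barrier is the place to begin. Here the level is ωB97M-V/def2-TZVP//B3LYP-D3(BJ)/def2-SVP in the gas phase, energies are told in electronic energy and a barrier is measured from the separated molecules, save where something else is named. The calculation finds that going from the hydroxymethyl member to the methylthio member lowers the barrier in electronic energy above the separated molecules at ωB97M-V/def2-TZVP//B3LYP-D3(BJ)/def2-SVP in the gas phase by 1.2 kcal/mol, from 6.7 kcal/mol to 5.5 kcal/mol.

Now the transition states, one forming bond at a time. C4 holds the changed group, and C2-C4 is the bond that forms there. What distance separates C2 from C4 at the saddle point? In the optimised structures, C2-C4 at the transition state of the methylthio member, 2.32 Å, is longer than that bond at the transition state of the hydroxymethyl member, 2.23 Å.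

C7-C6 forms at the neighbouring alkyne carbon. How does that distance compare across the pair? Here C7-C6 at the transition state of the hydroxymethyl member, 2.57 Å, is longer than that bond at the transition state of the methylthio member, 2.51 Å. Inside each member, the two forming bonds can be set against each other as well. C2-C4 at the transition state of the hydroxymethyl member, 2.23 Å, is shorter than C7-C6, 2.57 Å, and C7-C6 at the transition state of the methylthio member, 2.51 Å, is longer than C2-C4, 2.32 Å.

The bond orders are of Wiberg's kind, in the IAO basis, at B3LYP-D3(BJ)/def2-SVP. With that measure in hand, how far have the two forming bonds come? On this scale, the mean share of their change in bond order that the two forming bonds have made at the transition state of the hydroxymethyl member, 24%, and that at the transition state of the methylthio member, 23%, are about the same. Along the reaction path, the transition state is early in both members.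

How evenly do the two forming bonds share the change? For this measure, the synchronicity at the transition state of the methylthio member, 0.88, is larger than that at the transition state of the hydroxymethyl member, 0.77.

Where does the step end, once the ring is closed? The calculation sets the two products side by side, and the reaction energy in electronic energy between the separate, relaxed molecules of the two sides at ωB97M-V/def2-TZVP//B3LYP-D3(BJ)/def2-SVP in the gas phase for the hydroxymethyl member, -71.3 kcal/mol, and that for the methylthio member, -71.5 kcal/mol, are about the same.

The barriers can also be read with the method that produced the geometries. There the barrier in electronic energy above the separated molecules at B3LYP-D3(BJ)/def2-SVP in the gas phase for the hydroxymethyl member, 2.2 kcal/mol, and that for the methylthio member, 2.1 kcal/mol, are about the same.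

Does the barrier go along with the C2-C4 distance at the transition state?

In this pair the lower barrier in electronic energy above the separated molecules at ωB97M-V/def2-TZVP//B3LYP-D3(BJ)/def2-SVP in the gas phase goes with the longer C2-C4 distance at the transition state.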